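`CC(C)[C:5]#[N+:6][O-:2].COC[C:7]#[CH:8]>>COC[c:7]1[c:5](C(C)C)[n:6][o:2][cH:8]1`

`CC(C)[C:5]#[N+:6][O-:2].C[C:7]#[CH:8]>>CC(C)[c:5]1[n:6][o:2][cH:8][c:7]1C`

The pair shown is made of two reactions of a single class: each time, from left to right as drawn, a 1,3-dipolar cycloaddition of a nitrile oxide to an alkyne.

Both the methoxymethyl member and the methyl member have the same nitrile oxide on the left-hand side: an isopropyl group on C5, C5 triply bonded to N6, and N6 bonded to O2, with a formal positive charge on N6 and a formal negative charge on O2. Its partner on that side is, in each member, a terminal alkyne, with C7 triply bonded to C8 and a hydrogen on C8. The right-hand side of each member is one molecule, a ring of five atoms in the sequence C5, N6, O2, C8, C7. Two bonds stand there that the left-hand side lacks: C5-C7 and O2-C8. Gone are the two formal charges and the triple bonds between C5 and N6 and between C7 and C8, each of these atom pairs remaining bonded within the ring. The one group that is changed stands on C7: the methoxymethyl member carries a methoxymethyl group there, the methyl member a methyl group. On the left-hand side this group is bonded to the alkyne carbon C7; on the right-hand side it is bonded to the ring carbon C7, which holds the new bond C5-C7. On both sides it sits directly on an atom whose bonds change.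

Reaction energies are ranked with their signs, the more negative being the lower, and not ranked at 1.0 kcal/mol or less apart; right-hand side less left-hand side, taken between the separate, relaxed molecules of the two sides: that is either member's reaction energy; the four numbers rest on the structures optimised in the gas phase; the four reaction energies are electronic energies, computed at B3LYP-D3(BJ)/def2-SVP.

The methoxymethyl member has a reaction energy of -83.3 kcal/mol in the gas phase, the methyl member one of -79.0 kcal/mol; the methoxymethyl member's reaction energy is the lower of the two, by 4.3 kcal/mol.

In a conductor-like polarizable continuum model of toluene the reaction energy of the methoxymethyl member is -81.8 kcal/mol and that of the methyl member -77.6 kcal/mol: a difference of 4.2 kcal/mol, and the methoxymethyl member lies lower.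

The difference, the methyl member's reaction energy less the methoxymethyl member's, is itself a reaction energy: that of a formal exchange, the methyl member's reaction run forwards and the methoxymethyl member's run backwards.

On going from the gas phase to the conductor-like model of toluene the reaction energy of the methoxymethyl member shifts by +1.5 kcal/mol, the one of the methyl member by +1.4 kcal/mol; with its sign, the difference is +4.3 kcal/mol before and +4.2 kcal/mol after the change, 0.1 kcal/mol apart.

From 172 reactions of this class 245 pairs were formed and counted: the median shift of a reaction energy is 1.2 kcal/mol in size, the median change of a difference 0.2 kcal/mol; eight in ten differences change by 0.4 kcal/mol or less; 156 pairs can be ranked in the gas phase, and in the conductor-like model of toluene the ranking is unchanged in 147, reversed in none and lost, as too close, in 9; this pair was itself counted for the class.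

If a pair is a new one of this class, take the difference in the conductor-like model of toluene to be its value in the gas phase: within 0.4 kcal/mol of that value eight times out of ten; the ranking is kept in 147 of 156 ranked pairs; single reaction energies are shifted at least twice as much, 1.2 kcal/mol against 0.2 kcal/mol in the median; the 0.4 kcal/mol reflects how the differences scatter, not how accurate the continuum model is.

Held against that rule, this pair's difference changes by 0.1 kcal/mol, within the rule's 0.4 kcal/mol; the ranking is the same both times: the methoxymethyl member lies lower in the gas phase and in the conductor-like model of toluene.

How often such an estimate holds was counted on some computed cases of the class; for further cases it may hold less often.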